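`C[C@@H]1[C@@H](CO)[C@:1]2(C)[N:9]=[CH:6][C@H:8]1[N:4]=[N:5]2`

The reacting atoms of this bicycle can be read off the structure one at a time. The bridgehead carbon C1 carries a methyl group and is bonded to N9, to N5 and to a ring carbon that bears a hydroxymethyl group. The other bridgehead carbon, C8, carries a hydrogen and is bonded to C6, to N4 and to a ring carbon that bears a methyl group. Those two substituted ring carbons are bonded to each other and make up the saturated bridge. A second bridge is the carbon-nitrogen double bond between C6 and N9: C6 carries a hydrogen, and N9 has no substituent. The third bridge is N4 double-bonded to N5, and neither of these nitrogen atoms has a substituent. Each of the three bridges holds two atoms.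

The step to follow is this one: `C[C@@H]1[C@@H](CO)[C@:1]2(C)[N:9]=[CH:6][C@H:8]1[N:4]=[N:5]2>>C[C@@H]1[C@@H](CO)[C:1](C)=[N:9][CH:6]=[CH:8]1.[N:4]#[N:5]`. As drawn, from left to right, this step is a retro-Diels-Alder loss of dinitrogen from the bicyclic adduct of an azine and an alkene.

Two bonds break, C1-N5 and N4-C8, which frees the N4-N5 unit as dinitrogen. Four further bonds change their order as drawn: C1-N9 rises to a double bond, C8-C6 rises to a double bond, C6-N9 drops to a single bond, and N5-N4 rises to a triple bond. The organic product, `CC1=NC=C[C@H](C)[C@H]1CO`, is a six-membered ring with one nitrogen atom in it, and the methyl and hydroxymethyl groups all remain on that ring.

Three questions stand open. Where along the path does the transition state lie? How high is the barrier? And do C1-N5 and N4-C8 change together, or one after the other?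

Two conventions apply from here on. The bond orders are of Wiberg's kind, in the IAO basis. Energies are given in electronic energy at B3LYP-D3(BJ)/def2-SVP in the gas phase, unless something else is named, and a barrier is counted from the minimum at the reactant end of the path.

The path is best read through the two carbon-nitrogen bonds that hold the N4-N5 unit in the bicycle. Near the start of the stretch in which the bonds change, their lengths and bond orders are what to look at. 5% into the stretch of the path in which the bonds change, the electronic energy at B3LYP-D3(BJ)/def2-SVP in the gas phase stands at 2.3 kcal/mol above the minimum at the reactant end of the path; C1-N5 is 1.61 Å long (bond order 0.83), N4-C8 is 1.60 Å long (0.85).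

Attention now moves to the transition state and its place on the path. The transition state lies at 26% of the stretch of the path in which the bonds change. Judged by how far the bond changes have come, the transition state is early.

The height of that point is the second open question. The step has a barrier in electronic energy above the minimum at the reactant end of the path at B3LYP-D3(BJ)/def2-SVP in the gas phase that comes to 7.4 kcal/mol. Beside it stands a barrier in electronic energy above the minimum at the reactant end of the path at ωB97M-V/def2-TZVP//B3LYP-D3(BJ)/def2-SVP in the gas phase that comes to 11.0 kcal/mol.

Back in the molecule, the two bonds to the nitrogen bridge are again the place to look, now at the saddle point. 26% into the stretch of the path in which the bonds change, the electronic energy at B3LYP-D3(BJ)/def2-SVP in the gas phase stands at 7.4 kcal/mol above the minimum at the reactant end of the path; C1-N5 is 1.83 Å long (bond order 0.56), N4-C8 is 1.83 Å long (0.58). The point at 26% of that stretch is not the path's end: its energy stands 38.9 kcal/mol above the minimum at the product end of the path. Over the whole path the calculation gives a reaction energy in electronic energy between the minima at the two ends of the path at B3LYP-D3(BJ)/def2-SVP in the gas phase that comes to -31.5 kcal/mol.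

Do C1-N5 and N4-C8 change together, or one after the other? Along the path C1-N5 and N4-C8 change together. Where along the stretch is each of the two bonds half changed? C1-N5 is half changed at 33% of the stretch of the path in which the bonds change, and N4-C8 is half changed at 34% of that stretch. And how do the two bonds stand against each other at the saddle point? At the transition state, C1-N5 and N4-C8 are about equally far along.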